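`COC(=O)c1ccc([C:4]2=[CH:1][O:8][C:9]2(C)C)cc1>>COC(=O)c1ccc([C:4]([CH:1]=[O:8])=[C:9](C)C)cc1`

`COc1ccc([C:4]2=[CH:1][O:8][C:9]2(C)C)cc1>>COc1ccc([C:4]([CH:1]=[O:8])=[C:9](C)C)cc1`

The two reactions shown share their class: either one, taken from left to right as drawn, is a four-electron ring opening of a 2H-oxete.

A single group is exchanged between the two structures: the 4-(methoxycarbonyl)phenyl member has a methoxycarbonyl group on its benzene ring, and the 4-methoxyphenyl member has a methoxy group in that position. On the left-hand side of each reaction stands a four-membered ring made of C1, C4, C9 and O8, with a double bond between C1 and C4. The benzene ring hangs on C4 of this ring, and two methyl groups stand on C9. On the right-hand side the four-membered ring is gone. In its place stands an open-chain aldehyde whose carbonyl carbon is C1, attached to C4, and C4 is doubly bonded to C9. The bond changes are alike in both members. O8-C9 breaks. O8-C1 rises to a double bond, C4-C9 rises to a double bond, and C1-C4 drops to a single bond. On both sides of both reactions, the changed group stands para to the benzene carbon bonded to C4. That benzene carbon is next to C4, an atom whose bonds change. The changed group is further off, on none of the atoms whose bonds change and next to none of them.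

Reactants and products keep the structures optimised at B3LYP-D3(BJ)/def2-SVP, where their harmonic frequencies are computed as well; neither the level nor the medium changes: each number is a reaction energy at B3LYP-D3(BJ)/def2-SVP in the gas phase; both reaction energies are defined alike: the difference between the reactant and the product, each at its lowest located minimum, with the left-hand side subtracted; which member has the lower, that is the more negative, reaction energy is said only for differences above 1.0 kcal/mol; in the free energies the temperature is 298.15 K and each molecule is an ideal gas at 1 atm.

For the reaction energy in electronic energy the calculation returns -18.2 kcal/mol for the 4-(methoxycarbonyl)phenyl member and -19.6 kcal/mol for the 4-methoxyphenyl member: a difference of 1.4 kcal/mol, and the 4-methoxyphenyl member lies lower.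

The reaction energies in free energy are -19.9 kcal/mol (the 4-(methoxycarbonyl)phenyl member) and -21.2 kcal/mol (the 4-methoxyphenyl member); the 4-methoxyphenyl member's reaction energy is the lower of the two, by 1.3 kcal/mol.

The difference, the 4-methoxyphenyl member's reaction energy less the 4-(methoxycarbonyl)phenyl member's, is what a formal exchange would cost or give: the 4-methoxyphenyl member's reaction forwards together with the 4-(methoxycarbonyl)phenyl member's backwards.

The step from electronic energy to free energy changes the reaction energy of the 4-(methoxycarbonyl)phenyl member by -1.7 kcal/mol and that of the 4-methoxyphenyl member by -1.6 kcal/mol; with its sign, the difference is -1.4 kcal/mol before and -1.3 kcal/mol after the change, 0.1 kcal/mol apart.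

Within the class (368 counted pairs from 264 reactions), the median shift of a reaction energy is 1.4 kcal/mol in size, the median change of a difference 0.4 kcal/mol; eight in ten differences change by 0.7 kcal/mol or less; of 303 pairs with a lower member in electronic energy, that member is still the lower in free energy in 290, the other one in none, and the call is too close in 13; this pair was itself counted.

On a further pair from this class, the difference in free energy can be put equal to the one in electronic energy, a rule that is off by 0.7 kcal/mol or less eight times out of ten; the lower member stays the lower in 290 of 303 pairs that can be ranked; one reaction energy alone shifts by 1.4 kcal/mol in the median, at least double the 0.4 kcal/mol of a difference; the accuracy of the harmonic treatment is not what these counts test.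

Held against that rule, this pair's difference changes by 0.1 kcal/mol, within the rule's 0.7 kcal/mol; the 4-methoxyphenyl member stays the lower member, in electronic energy and in free energy.

How often such an estimate holds was counted on some computed cases of the class; for further cases it may hold less often.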